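On seeing `C/[C:2](N)=[CH:9]\[N:4](N)[CH2:6][OH:7]`, the forecaster thought of a hydrogen handed round a ring. The hydroxyl hydrogen H7 sits at one end of a chain of six atoms that runs through O7, C6, N4 and C9 to C2. As drawn, O7-H7 breaks, C2-H7 forms and C6-N4 breaks. The molecule then falls apart into `[CH2:6]=[O:7]` and `C[CH:2](N)/[CH:9]=[N:4]/N`. In the drawn structures C6-O7 rises to a double bond, N4-C9 rises to a double bond, and C2-C9 drops to a single bond. At the transition state the reacting atoms form a ring of six atoms.

The forecaster reasoned that the lone pair on N4 would push into the double bond and make C2 a willing taker of the hydrogen. It thought that the second nitrogen on N4 would add to that push. The groups on C2 were expected to steady the carbon as it becomes tetrahedral. The forecaster argued that such help from the heteroatoms should bring the barrier below that of an all-carbon case. For the geometry, the forecaster pictured the hydrogen roughly midway on its journey, with O7-H7 stretched to suit. The forecaster expected C6-N4 to be considerably elongated, since it thought that the electron flow would be driving toward the cleavage of this bond. The forecaster judged that bond making and bond breaking would be comparably advanced, so it guessed a central transition state.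

Now to the optimised structures, starting with the hydrogen. The hydroxyl bond begins as O7-H7 measuring 0.97 Å at the reactant end of the path. At the saddle point the calculation has O7-H7 measuring 1.37 Å at the transition state. On this distance, the forecast of 1.25 Å for O7-H7 is 0.12 Å shorter than the calculated value and counts as a hit. The partner bond on the other side of the hydrogen appears as C2-H7 measuring 1.27 Å, and it ends as C2-H7 measuring 1.10 Å at the product end of the path.

The bond that lets the formaldehyde go comes next. It starts as C6-N4 measuring 1.45 Å at the reactant end of the path, and the saddle point shows C6-N4 measuring 1.62 Å at the transition state. The forecast of 2.00 Å for C6-N4 is 0.38 Å longer than the calculated value.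

Lengths tell one part of the story, and bond orders tell how much of each bond is there. A word on definitions: the bond orders are of Wiberg's kind, in the IAO basis and the charges are IAO charges, at B3LYP-D3(BJ)/def2-SVP. For the two bonds to hydrogen the computed structure carries a C2-H7 bond order of 0.53 at the transition state and an O7-H7 bond order of 0.31. Setting the two breaking bonds side by side, the bond order of C6-N4 at the transition state, 0.74, is larger than that of O7-H7, 0.31. The three bonds of the ring that only change their order stand at a C6-O7 bond order of 1.26 at the transition state, an N4-C9 bond order of 1.49 and a C2-C9 bond order of 1.21.

How far has each bond come on its way? For the hydrogen's new bond, C2-H7 stands at 57% of its change in bond order. For its old one, O7-H7 stands at 64% of its change in bond order. For the carbon-nitrogen bond, C6-N4 stands at 27% of its change in bond order. In the calculation C2-H7 is further along than C6-N4 at the transition state, and O7-H7 is further along than C6-N4 at the transition state. Over the whole set, on average the three forming and breaking bonds stand at 49% of their change in bond order at the transition state. As for the course of the reaction, the path runs in one stage. Where the saddle point lies between the two ends: the blind forecast that the transition state would be central holds: this is a central transition state.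

The charges follow the hydrogen and the carbon that receives it. H7 goes from a charge of 0.34 e on H7 at the reactant end of the path to a charge of 0.25 e on H7 at the transition state. C2 goes from a charge of 0.11 e on C2 at the reactant end of the path to a charge of -0.05 e on C2 at the transition state.

What remains is the cost in energy. The convention comes once: unless something else is named, an energy here is an electronic energy at ωB97M-V/def2-TZVP on geometries from B3LYP-D3(BJ)/def2-SVP in the gas phase, and a barrier is counted from the minimum at the reactant end of the path. Between the two ends the calculation finds a reaction energy of 9.5 kcal/mol in electronic energy between the minima at the two ends of the path at ωB97M-V/def2-TZVP//B3LYP-D3(BJ)/def2-SVP in the gas phase. The climb was evaluated with three functionals. One of them returns a 36.5 kcal/mol barrier in electronic energy above the minimum at the reactant end of the path at B3LYP-D3(BJ)/def2-SVP in the gas phase. Another returns a 42.6 kcal/mol barrier in electronic energy above the minimum at the reactant end of the path at M06-2X/def2-TZVP//B3LYP-D3(BJ)/def2-SVP in the gas phase. The third returns a 41.2 kcal/mol barrier in electronic energy above the minimum at the reactant end of the path at ωB97M-V/def2-TZVP//B3LYP-D3(BJ)/def2-SVP in the gas phase. Against that value, the blind forecast of 31.0 kcal/mol for the barrier in electronic energy above the minimum at the reactant end of the path at ωB97M-V/def2-TZVP//B3LYP-D3(BJ)/def2-SVP in the gas phase lies 10.2 kcal/mol under the calculated value.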